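One bond has to be broken in `C[C:8]1=[CH:6][C@H:9](Br)[O:2]1>>C[C:8](/[CH:6]=[CH:9]\Br)=[O:2]`: O2-C9 breaks. No bond has to be made between atoms that start unbonded. As drawn, from left to right, this step is a four-electron ring opening of a 2H-oxete.

What is the molecule on the left? The reactant, `C[C:8]1=[CH:6][C@H:9](Br)[O:2]1`, is a four-membered ring of one oxygen and three carbons. Going round it, O2 is joined to C8, C8 is joined to C6 by a double bond, C6 is joined to C9 by a single bond, and C9 is joined back to O2 by a single bond. O2 is thus bonded to two ring carbons and carries nothing else.

Which groups stand on the reacting atoms? C8 carries a methyl group, and C6, its neighbour in the ring, carries one hydrogen. C9 carries one hydrogen and one bromine atom, and it is the stereocentre of the reactant. The bromine therefore stands on a carbon bonded to O2, and so does the methyl group. C6 lies between the two substituted carbons and bears no group beyond its hydrogen.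

What is the molecule on the right? The product, `C[C:8](=[O:2])/[CH:6]=[CH:9]\Br`, is an open chain with no ring. C8 is now the carbonyl carbon of a ketone, bonded to O2, to the methyl group and to C6. C6 and C9 make up a carbon-carbon double bond with one hydrogen on each, and C9 still holds the bromine. As drawn, the bromine and C8 stand on the same side of that double bond. C9 is a stereocentre no longer.

What happens to each bond? O2-C9 breaks, and this opens the ring. O2-C8 rises to a double bond. C6-C9 rises to a double bond. C8-C6 drops to a single bond. The bromine stays on C9, and the methyl group stays on C8.

How far a bond has come means the share that it has made of its change in Wiberg bond order between the path's two ends; energies are electronic, at B3LYP-D3(BJ)/def2-SVP, in the gas phase, counted from the minimum at the reactant end of the path. 31.2 kcal/mol up to the saddle point, -24.2 kcal/mol from end to end of the path. The saddle point has O2-C9 at 2.05 Å (bond order 0.48).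

At the saddle point the breaking bond has come 52% of its way; its class, 209 steps computed alike, has a median of 48%, with eight of ten from 45% to 57%: this step lies inside that span. Halved at the median of their reaction energies, -27.6 kcal/mol, these steps show a median of 48% at the saddle points of the more downhill half and of 50% in the other half: in this class the two halves do not part clearly; this step is of the less downhill half. From class to class: of the 87 classes computed alike, the third whose median reaction energies are the most downhill (-107.9 kcal/mol to -31.5 kcal/mol) has its classes' saddle points at a median of 27%, the middle third 39%, the third at the uphill end (-9.5 kcal/mol to +39.7 kcal/mol) 51%; this step's class, at -27.6 kcal/mol, is of the middle third; for related steps textbooks know this direction, the more downhill the earlier the saddle point, as the Hammond postulate.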